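Student: Several numbers get quoted for this one saddle point, so which of them is "the barrier"?

Tutor: Begin with the bonds, which the drawing spells out: `C[Si](C)(C)C[NH2+:8][BH3-:3].FC[CH:5]=[O:1]>>C[Si](C)(C)C[NH:8][BH2:3].FC[CH2:5][OH:1]`. H8-O1 and H3-C5 form, and H8-N8 and B3-H3 break. So H8 moves from nitrogen N8 to oxygen O1, and H3 moves from boron B3 to carbon C5. C5-O1 drops to a single bond. The trimethylsilylmethyl group on N8 and the fluoromethyl group on C5 take no part in the drawn bond changes. The step drawn here, read from left to right, is a transfer of two hydrogens from an amine borane to a carbonyl group.

Your question now splits into three smaller ones. How high does the saddle point between these two ends stand? In which kind of energy is that height given? From which zero is it counted?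

Let us fix one convention to start from: unless something else is named, barriers are counted from the separated molecules and given in electronic energy, in the gas phase, at ωB97M-V/def2-TZVP//B3LYP-D3(BJ)/def2-SVP. On that convention, the step has a barrier of 4.0 kcal/mol in electronic energy above the separated molecules at ωB97M-V/def2-TZVP//B3LYP-D3(BJ)/def2-SVP in the gas phase.

Now walk through the kinds of energy, one at a time, keeping the saddle point and the zero fixed. Zero-point energy comes in next, and the calculation has a barrier of 4.1 kcal/mol in electronic energy with zero-point energy above the separated molecules at ωB97M-V/def2-TZVP//B3LYP-D3(BJ)/def2-SVP in the gas phase. Enthalpy is the next kind, with a barrier of 3.4 kcal/mol in enthalpy above the separated molecules at ωB97M-V/def2-TZVP//B3LYP-D3(BJ)/def2-SVP in the gas phase. Free energy is the next stop on the way, and here the step has a barrier of 16.0 kcal/mol in free energy (harmonic, 1 atm) above the separated molecules at ωB97M-V/def2-TZVP//B3LYP-D3(BJ)/def2-SVP in the gas phase. The treatment of the low modes is the next thing to vary, and that choice brings a barrier of 17.3 kcal/mol in free energy (low modes after Grimme, 1 atm) above the separated molecules at ωB97M-V/def2-TZVP//B3LYP-D3(BJ)/def2-SVP in the gas phase.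

One more choice remains. The standard state of a free energy for dissolved species is the fixed concentration at which every species is taken to be present. On that reference, the saddle point stands at a barrier of 14.2 kcal/mol in free energy (harmonic, 1 M) above the separated molecules at ωB97M-V/def2-TZVP//B3LYP-D3(BJ)/def2-SVP in the gas phase. The other treatment of the low modes, on the same reference, comes to a barrier of 15.4 kcal/mol in free energy (low modes after Grimme, 1 M) above the separated molecules at ωB97M-V/def2-TZVP//B3LYP-D3(BJ)/def2-SVP in the gas phase.

So far the zero has stayed at the separated molecules. Two partners offer a second choice: the complex that they form, the minimum at the reactant end of the path. Counted from there, the saddle point has a barrier of 11.4 kcal/mol in electronic energy above the complex of the two partners at ωB97M-V/def2-TZVP//B3LYP-D3(BJ)/def2-SVP in the gas phase. The same count yields a barrier of 12.9 kcal/mol in free energy (harmonic, 1 atm) above the complex of the two partners at ωB97M-V/def2-TZVP//B3LYP-D3(BJ)/def2-SVP in the gas phase. Counted from the complex of the two partners the barrier in electronic energy at B3LYP-D3(BJ)/def2-SVP in the gas phase is 10.5 kcal/mol higher than counted from the separated molecules. The depth of the complex is no sharp number here: in a double-zeta basis close partners borrow each other's basis functions, and that lowers both the complex and the transition state by a few kcal/mol against the separated molecules.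

Where does the step lead? The step has a reaction energy of -20.6 kcal/mol in electronic energy between the minima at the two ends of the path at B3LYP-D3(BJ)/def2-SVP in the gas phase. It also has a reaction energy of -20.1 kcal/mol in electronic energy between the minima at the two ends of the path at ωB97M-V/def2-TZVP//B3LYP-D3(BJ)/def2-SVP in the gas phase.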